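Let us begin with what we have on the board: `O=[N+]([O-])c1cccc([C:1]#[N+:8][O-:3])c1.C[C:6]#[C:9]C>>C[c:6]1[c:1](-c2cccc([N+](=O)[O-])c2)[n:8][o:3][c:9]1C`. C1 carries an aryl ring with a nitro group in the meta position, and the same carbon is triply bonded to N8. N8 bears a formal positive charge and is bonded to O3, which bears a formal negative charge. In the other molecule, C6 and C9 are joined by a triple bond, and each carries one methyl group. C1-C6 and O3-C9 are the two new bonds, and they close a ring of five atoms: C1, N8, O3, C9 and C6.

The step drawn here, read from left to right, is a 1,3-dipolar cycloaddition of a nitrile oxide to an alkyne.

Now we ask what could be foreseen from the drawing alone. The forecaster reasoned that the nitro group would lower the frontier orbitals of the dipole. It thought the two methyl groups would raise the occupied orbital of the alkyne. The forecaster expected both effects to help the electronic match. It also expected a cost for bending the linear triple bond. The forecaster reasoned that the barrier would come from the balance of this help and this cost. For the overall energy, the forecaster reasoned that trading two pi bonds for two sigma bonds would make the step strongly exothermic. It expected the new ring to bring further stabilisation.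

Let us put figures on the board. What follows is electronic energy at ωB97M-V/def2-TZVP on geometries from B3LYP-D3(BJ)/def2-SVP in the gas phase, with each barrier counted from the separated molecules, wherever nothing else is named. The calculation gives a 16.7 kcal/mol barrier above the separated molecules, in electronic energy at ωB97M-V/def2-TZVP//B3LYP-D3(BJ)/def2-SVP in the gas phase. The blind forecast of 13.0 kcal/mol for the barrier in electronic energy above the separated molecules at ωB97M-V/def2-TZVP//B3LYP-D3(BJ)/def2-SVP in the gas phase proved 3.7 kcal/mol too low.

We can now go through the kinds of energy one at a time. Zero-point energy comes in next, and the saddle point stands at a 17.5 kcal/mol barrier above the separated molecules, in electronic energy with zero-point energy at ωB97M-V/def2-TZVP//B3LYP-D3(BJ)/def2-SVP in the gas phase. By enthalpy of activation we mean the difference in enthalpy between the saddle point and the separated molecules, which takes in the zero-point and thermal energy terms and the pressure-volume term. For that quantity we write a 17.0 kcal/mol barrier above the separated molecules, in enthalpy at ωB97M-V/def2-TZVP//B3LYP-D3(BJ)/def2-SVP in the gas phase. Free energy is the next column, where the harmonic treatment yields a 29.5 kcal/mol barrier above the separated molecules, in free energy (harmonic, 1 atm) at ωB97M-V/def2-TZVP//B3LYP-D3(BJ)/def2-SVP in the gas phase. Treating the low modes after Grimme, we write a 29.8 kcal/mol barrier above the separated molecules, in free energy (low modes after Grimme, 1 atm) at ωB97M-V/def2-TZVP//B3LYP-D3(BJ)/def2-SVP in the gas phase. Then we change the standard state, and the harmonic treatment comes to a 27.6 kcal/mol barrier above the separated molecules, in free energy (harmonic, 1 M) at ωB97M-V/def2-TZVP//B3LYP-D3(BJ)/def2-SVP in the gas phase. With the low modes after Grimme, that standard state yields a 27.9 kcal/mol barrier above the separated molecules, in free energy (low modes after Grimme, 1 M) at ωB97M-V/def2-TZVP//B3LYP-D3(BJ)/def2-SVP in the gas phase.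

Where does the step lead? It leads to `Cc1onc(-c2cccc([N+](=O)[O-])c2)c1C`. The calculation shows a -72.6 kcal/mol reaction energy between the minima at the two ends of the path, in electronic energy at B3LYP-D3(BJ)/def2-SVP in the gas phase. We also note a -79.2 kcal/mol reaction energy between the minima at the two ends of the path, in electronic energy at ωB97M-V/def2-TZVP//B3LYP-D3(BJ)/def2-SVP in the gas phase. The separated molecules give a -84.7 kcal/mol reaction energy between the separate, relaxed molecules of the two sides, in electronic energy at ωB97M-V/def2-TZVP//B3LYP-D3(BJ)/def2-SVP in the gas phase. The blind forecast of -55.0 kcal/mol for the reaction energy in electronic energy between the separate, relaxed molecules of the two sides at ωB97M-V/def2-TZVP//B3LYP-D3(BJ)/def2-SVP in the gas phase proved 29.7 kcal/mol too high.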